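`Cl[C:8]#[N+:6][O-:2].CC(=O)O[C:3]1=[CH:9]CCCC1>>CC(=O)O[C@:3]12CCCC[C@H:9]1[O:2][N:6]=[C:8]2Cl`

`Cl[C:8]#[N+:6][O-:2].CC(=O)[C:3]1=[CH:9]CCCC1>>CC(=O)[C@:3]12CCCC[C@H:9]1[O:2][N:6]=[C:8]2Cl`

Each of the two reactions drawn here, read from left to right, is a 1,3-dipolar cycloaddition of a nitrile oxide to an alkene.

Same in the acetoxy member and the acetyl member: the nitrile oxide partner, a chain of O2, N6 and C8 with chlorine on C8, a formal plus charge on N6 and a formal minus charge on O2. Also the same: a cyclohexene ring with its double bond between C3 and C9, where C9 carries a hydrogen and C3 carries the substituent. Two bonds form in each reaction, C8-C3 and O2-C9. Nothing breaks outright as drawn: C3-C9 drops to a single bond, and C8-N6 goes from triple to double. The one changed group sits on C3, directly on an atom that takes a new bond. In the acetoxy member it is an ester group, joined to C3 through its single-bonded oxygen. In the acetyl member it is a ketone group, joined to C3 through its carbonyl carbon. Each product is bicyclic: a new ring of five atoms, C3, C8, N6, O2 and C9, fused to the six-membered carbocycle along C3-C9. Chlorine stays on C8, and C3 keeps its acetoxy or acetyl group.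

For either member a barrier is the height above the separated molecules; electronic energy and the gas phase apply to every barrier here; one set of geometries, from B3LYP-D3(BJ)/def2-SVP, serves both levels; two barriers that lie 1.0 kcal/mol or less apart count as too close to call.

The barriers at B3LYP/def2-SVP are 16.3 kcal/mol for the acetoxy member and 12.5 kcal/mol for the acetyl member: the acetyl member has the lower barrier, by 3.8 kcal/mol.

The acetoxy member's barrier stands at 7.8 kcal/mol and the acetyl member's at 2.6 kcal/mol at B3LYP-D3(BJ)/def2-SVP: the two lie 5.2 kcal/mol apart, and the acetyl member has the lower barrier.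

The barriers move by -8.5 kcal/mol for the acetoxy member and by -9.9 kcal/mol for the acetyl member between B3LYP/def2-SVP and B3LYP-D3(BJ)/def2-SVP; the gap, the acetyl member's barrier less the acetoxy member's, goes from -3.8 kcal/mol to -5.2 kcal/mol: a move of 1.4 kcal/mol.

With 781 pairs of 884 reactions of this class counted, by size, the median move is 7.6 kcal/mol for a barrier and 0.5 kcal/mol for a gap, and eight gaps of ten move by 1.2 kcal/mol or less; of the 420 pairs whose gap is called at B3LYP/def2-SVP, the order at B3LYP-D3(BJ)/def2-SVP is the same in 353, the reverse in 8 and too close to call in 59; this pair is among those counted.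

For a further pair of this class, take the gap at B3LYP/def2-SVP as the estimate of the gap at B3LYP-D3(BJ)/def2-SVP, usually to within 1.2 kcal/mol; a single barrier is another matter: its median move, 7.6 kcal/mol, is at least twice the gap's, 0.5 kcal/mol; what is counted is what the change of level does to a pair's gap, not the error of either level.

Worked on this pair: a move of 1.4 kcal/mol, beyond the allowance of 1.2 kcal/mol; the order of the two holds, with the acetyl member the lower at B3LYP/def2-SVP as at B3LYP-D3(BJ)/def2-SVP.

How often such an estimate holds was counted on some computed cases of the class; for further cases it may hold less often.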